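`[Rh+2:5]<-1<-2<-3<-4(<-[n:4]5c6c(cccc6)c(N6CCCC[C@@H]6C)cc5-c5[cH:3]cccn5)([O:6]C(=[O:2])C(C)(C)C)<-[c]5([c]1([c]4(C)[c]3([c-]25C)C)C)C`

My organic partner is a quinoline, held on Rh5 through its ring nitrogen N4. Here is the step: `[Rh+2:5]<-1<-2<-3<-4(<-[n:4]5c6c(cccc6)c(N6CCCC[C@@H]6C)cc5-c5[cH:3]cccn5)([O:6]C(=[O:2])C(C)(C)C)<-[c]5([c]1([c]4(C)[c]3([c-]25C)C)C)C>>[Rh+2:5]<-1<-2<-3<-45(<-[n:4]6c7c(cccc7)c(cc6-c6nccc[c:3]65)N5CCCC[C@@H]5C)(<-[O:6]=C([OH:2])C(C)(C)C)<-[c]5(C)[c]1([c-]4(C)[c]3(C)[c]52C)C` Energies and coordinates rest on a neural network potential, OrbMol v2. An arrow in the drawing shows a ligand atom that lends electrons to the metal, and neighbouring carbons with arrows are held side-on as one unit. I read the metal first. The ligands of Rh5 at the start include pentamethylcyclopentadienyl and pivalate. O6 is the pivalate oxygen on Rh5, and O2 is its free carbonyl oxygen. On the carbon beside N4 the quinoline carries a pyridine ring, joined through the carbon next to the pyridine nitrogen. C3 is the neighbouring ring carbon, and it holds H3. A methylpiperidine hangs from the quinoline through its own nitrogen, on the far side of the ring from N4. In the drawing Rh5-C3 and H3-O2 form while C3-H3 breaks. What happens here is a carbon-hydrogen cleavage at rhodium in which a bound carboxylate takes the hydrogen. The whole carries one positive charge, and no counterion was included. At the end the former pivalate is pivalic acid, held through O6, and a new ring closes through Rh5, N4 and C3. Where does C3 stand before anything moves? At the start C3 touches Rh5, though the drawing shows no bond. Rh5-C3 passes from 2.59 Å through 2.22 Å at the saddle point to 2.04 Å. How far has H3 travelled at the saddle point? At the start C3-H3 is 1.10 Å, at the saddle point 1.32 Å. At the saddle point H3-O2 is 1.33 Å, at the end 0.98 Å. Does H3 travel in a line? The angle C3-H3-O2 is 165° at the saddle point. What does O6 do on the metal? Rh5-O6 moves from 2.05 Å through 2.10 Å in the transition structure to 2.17 Å. The angle O6-Rh5-C3 is 101° at the saddle. What happens in the new ring? The angle N4-Rh5-C3 moves from 77° at the saddle point to 78° at the end. Now I turn to the energies. OrbMol v2 was fitted to ωB97M-V/def2-TZVPD, and a small network taught at that level on like steps corrected the electronic energies. The electronic energies hold no zero-point energy, and a hydrogen moves in this step. What does the step cost? Numbers mean gas-phase electronic energy, counted from the starting form. I read a barrier that comes to 5.4 kcal/mol. The barrier is that of one starting conformer. Counted from the start, the final form is 11.1 kcal/mol lower, and I read 16.5 kcal/mol for the reverse step. Opening the carboxylate chelate comes before this step and is not in the barrier. The earlier and later steps of the cycle were not calculated.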